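Question: which bonds change when this small amide falls apart into two molecules, what barrier does the step have, and where does that step stand among its class?

In the reactant `N[CH:8]([OH:3])[NH:1][CH:6]=O`, C8 is a carbon with four different neighbours: one hydrogen, a hydroxyl group whose oxygen is O3, an amino group, and N1. N1 carries one hydrogen and links C8 to C6. C6 is the carbon of a formyl group, with one hydrogen and a doubly bonded oxygen. The amide linkage of the reactant is N1-C6, and the carbon on the other side of N1, C8, bears both the hydroxyl group and the amino group. The step as drawn is `N[CH:8]([OH:3])[NH:1][CH:6]=O>>[H]/[N:1]=[CH:8]\N.O=[CH:6][OH:3]`. A class means here the same pattern of bonds that form, break or change their order, between the same elements; its members are steps of two public data sets, computed anew.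

Two bonds break, one forms and a fourth changes its order, all among the atoms C8, N1, C6 and O3. O3 changes partner: C8-O3 breaks and C6-O3 forms. N1 loses a partner: N1-C6 breaks, and C8-N1 rises to a double bond. C8, N1, C6 and O3 form a ring of four atoms at the saddle point. Every hydrogen stays on the atom that bears it in the reactant, O3 and N1 included. The nitrogen of the amino group and the doubly bonded oxygen on C6 stand outside the bonds that change. The products are formamidine `[H]/[N:1]=[CH:8]\N`, with its amino group still on C8, and formic acid `O=[CH:6][OH:3]`, in which C6 now bears the hydroxyl group of O3 beside its doubly bonded oxygen.

The geometries come from B3LYP-D3(BJ)/def2-SVP; the barriers, electronic energies in the gas phase, count from the minimum at the reactant end of the path. Between M06-2X/def2-TZVP and ωB97M-V/def2-TZVP this step's barrier moves by -2.8 kcal/mol: from 57.2 kcal/mol to 54.4 kcal/mol. Over 143 steps of the class, computed alike, that change has a median of -3.2 kcal/mol; its middle eight tenths run from -3.8 kcal/mol to -2.0 kcal/mol: this step lies inside that span. A next step of this class computed alike: its barrier at M06-2X/def2-TZVP plus the class's median, give or take 1.2 kcal/mol, is what to expect at ωB97M-V/def2-TZVP: it held in eight of ten or more of these steps. This step's own sum, 54.0 kcal/mol, misses its barrier at ωB97M-V/def2-TZVP by 0.4 kcal/mol: within the allowance; taken as it is, the barrier at M06-2X/def2-TZVP misses that at ωB97M-V/def2-TZVP by 2.8 kcal/mol; this step is itself among the 143 steps counted.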